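`Fc1cccc([C:1]#[N+:2][O-:7])c1.FC(F)(F)[C:5]#[CH:6]>>Fc1cccc(-[c:1]2[n:2][o:7][c:5](C(F)(F)F)[cH:6]2)c1`

`Fc1cccc([C:1]#[N+:2][O-:7])c1.CO[C:5]#[CH:6]>>CO[c:5]1[o:7][n:2][c:1](-c2cccc(F)c2)[cH:6]1`

Read from left to right, both reactions drawn here are of one class: each is a 1,3-dipolar cycloaddition of a nitrile oxide to an alkyne.

The two structures differ in one group, the one on C5 of the alkyne: a trifluoromethyl group, joined through its carbon, in the trifluoromethyl member, and a methoxy group, joined through its oxygen, in the methoxy member. The other alkyne carbon, C6, carries a hydrogen in both reactions, so each alkyne is terminal. Each alkyne meets the same nitrile oxide: a benzene ring that bears fluorine and, meta to it, the linear chain of C1, N2 and O7, with a formal positive charge on N2 and a formal negative charge on O7. In both reactions two new bonds close the ring: C1-C6 forms and O7-C5 forms. No bond is drawn to break. The triple bond C1-N2 drops to a double bond, and the triple bond C6-C5 drops to a double bond as well. The varied group therefore sits directly on a reacting atom: C5 gains a bond to O7 and keeps the group attached. The fluorine stands further off, on the benzene ring attached to C1. Each product is an isoxazole, a five-membered ring of C1, N2, O7, C5 and C6, with the meta-fluorophenyl ring on C1 and a hydrogen on C6.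

Two barriers that lie 1.0 kcal/mol or less apart count as too close to call; for either member a barrier is the height above the separated molecules; one set of geometries, from the gas phase, serves both media; the kind of energy and the level stay the same throughout: electronic energy, at B3LYP-D3(BJ)/def2-SVP. For the trifluoromethyl member the barrier in the gas phase is 9.0 kcal/mol, for the methoxy member it is 7.9 kcal/mol; the gap is 1.1 kcal/mol, and the lower barrier is the methoxy member's. The trifluoromethyl member comes to a barrier of 9.7 kcal/mol in a conductor-like polarizable continuum model of acetonitrile, the methoxy member to one of 10.4 kcal/mol: 0.7 kcal/mol apart, and so too close to call. Between the gas phase and the conductor-like model of acetonitrile the two barriers move by +0.7 kcal/mol (the trifluoromethyl member) and +2.5 kcal/mol (the methoxy member); taken as the methoxy member's barrier less the trifluoromethyl member's, the gap is -1.1 kcal/mol in the gas phase and +0.7 kcal/mol in the conductor-like model of acetonitrile, a move of 1.8 kcal/mol. Over 244 counted pairs, made of 171 reactions of this class, barriers move by 2.0 kcal/mol in the median, gaps by 0.4 kcal/mol, each taken without its sign; in eight of ten pairs the gap moves by 0.9 kcal/mol at most; the order that is called in the gas phase, in 130 pairs, stands in the conductor-like model of acetonitrile in 107, is turned round in none and is too close to call in 23; the class's count takes in this pair too. With a further pair of the class in view, take the gap in the gas phase as the estimate of the gap in the conductor-like model of acetonitrile, usually to within 0.9 kcal/mol; a single barrier is another matter: its median move, 2.0 kcal/mol, is at least twice the gap's, 0.4 kcal/mol; these numbers leave aside how near the continuum model comes to the truth. This pair's own move of the gap, 1.8 kcal/mol, lies beyond the 0.9 kcal/mol that covers eight cases of ten; and the order that is called in the gas phase cannot be called in the conductor-like model of acetonitrile.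

How often such an estimate holds was counted on some computed cases of the class; for further cases it may hold less often.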